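`c1ccc([N+:7](=[CH2:9])[O-:1])cc1.CO[C:5]#[CH:4]`

Look with me at the ring in which everything happens. The reacting atoms form a ring of five: O1, N7 and C9 from one molecule, C5 and C4 from the other. The three-atom partner is `c1ccc([N+:7](=[CH2:9])[O-:1])cc1`, where N7 carries a phenyl group and a formal positive charge, O1 a formal negative charge, and C9 is a methylene end. The two-atom partner is `CO[C:5]#[CH:4]`, an alkyne with a methoxy group on C5 and a hydrogen on C4. The product is `CO[C:5]1=[CH:4][O:1][N:7](c2ccccc2)[CH2:9]1`.

What has to happen to the bonds? You can read it off the drawings. C9-C5 forms and O1-C4 forms, and these two new bonds close the ring. C9-N7 drops to a single bond. In the alkyne, C5-C4 is drawn triple at the start and double at the end. Both formal charges are gone in the product.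

That leaves you with questions which the drawings cannot answer. Where on the path does the transition state lie? How high is it? Is there a resting place between the two ends? How long are the two new bonds on the way up, and how long are they on the way down?

Two conventions, then we walk. On the bonds, bond orders are Wiberg bond orders in the IAO basis and charges are IAO charges. On the energies, barriers are counted from the complex of the two partners; unless something else is named they are given in electronic energy, in the gas phase, at B3LYP-D3(BJ)/def2-SVP.

Start on the reactant side of the summit and keep your eye on the two gaps, the one between C9 and C5 and the one between O1 and C4. In the calculation, at 24% of the stretch of the path in which the bonds change the electronic energy at B3LYP-D3(BJ)/def2-SVP in the gas phase is 11.7 kcal/mol above the complex of the two partners, with C9-C5 at 2.28 Å (bond order 0.21), O1-C4 at 2.38 Å (0.17).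

Where is the summit itself? According to the computed path, the transition state comes at 32% of the stretch of the path in which the bonds change. How does that rank? Here judged by how far the bond changes have come, the transition state is early. And how high is it? The path's own summit stands for a barrier of 12.4 kcal/mol in electronic energy above the complex of the two partners at B3LYP-D3(BJ)/def2-SVP in the gas phase. On the same geometries, a second treatment of the energy yields a barrier of 15.6 kcal/mol in electronic energy above the complex of the two partners at ωB97M-V/def2-TZVP//B3LYP-D3(BJ)/def2-SVP in the gas phase.

Now the resting place. As for the profile, the path has a single stage.

Cross over to the product side and look at the same two contacts again, lengths and bond orders alike, and at where the energy stands relative to your starting complex. On that side, at 73% of the stretch of the path in which the bonds change the electronic energy at B3LYP-D3(BJ)/def2-SVP in the gas phase is 14.7 kcal/mol below the complex of the two partners, with C9-C5 at 1.61 Å (bond order 0.89), O1-C4 at 1.88 Å (0.73).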